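`C[C:2](=[O:1])[N:3](C)[SiH2:4]C(F)(F)F>>C/[C:2]([O:1][SiH2:4]C(F)(F)F)=[N:3]\C`

`C[C:2](=[O:1])[N:3](C)[SiH2:4]C(F)F>>C/[C:2]([O:1][SiH2:4]C(F)F)=[N:3]\C`

The two reactions drawn here belong to one class: read from left to right, each is a 1,3-shift of a silyl group from nitrogen to oxygen.

The single change between the two structures is the group on Si4: a trifluoromethyl group in the trifluoromethyl member, a difluoromethyl group in the difluoromethyl member. The carbon of this group bears three fluorine atoms in the trifluoromethyl member, and two fluorine atoms and one hydrogen atom in the difluoromethyl member. Each reactant is an acetamide: C2 carries a methyl group, is double-bonded to O1 and is single-bonded to N3. N3 carries a second methyl group and Si4, and Si4 bears two hydrogen atoms besides the varied group. In both reactions the Si4-O1 bond forms and the Si4-N3 bond breaks. The C2-O1 bond drops to a single bond and the N3-C2 bond rises to a double bond. The varied group stands directly on Si4, the atom that loses its bond to N3 and gains its bond to O1; the bond joining the group to Si4 is drawn on both sides of each reaction. Each product is a silyl imidate: O1 now links C2 to Si4, and N3 carries only its methyl group besides C2.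

One set of geometries, from the gas phase, serves both media; no lower barrier is named where the two lie within 1.0 kcal/mol; a barrier means, for both members, the height above the reactant at its lowest located minimum; electronic energy and the level B3LYP-D3(BJ)/def2-SVP hold for every barrier here. For the trifluoromethyl member the barrier in the gas phase is 9.1 kcal/mol, for the difluoromethyl member it is 13.3 kcal/mol; the trifluoromethyl member's is the lower by 4.2 kcal/mol. The trifluoromethyl member comes to a barrier of 8.9 kcal/mol in a conductor-like polarizable continuum model of acetonitrile, the difluoromethyl member to one of 12.7 kcal/mol; the trifluoromethyl member's is the lower by 3.8 kcal/mol. Set against the gas phase, the conductor-like model of acetonitrile moves the trifluoromethyl member's barrier by -0.2 kcal/mol and the difluoromethyl member's by -0.6 kcal/mol; the difluoromethyl member's barrier less the trifluoromethyl member's makes a gap of +4.2 kcal/mol before the change and of +3.8 kcal/mol after, a move of 0.4 kcal/mol. Across 244 counted pairs of 171 reactions in this class, by size, the median move is 0.8 kcal/mol for a barrier and 0.2 kcal/mol for a gap, and eight gaps of ten move by 0.5 kcal/mol or less; the order that is called in the gas phase, in 162 pairs, stands in the conductor-like model of acetonitrile in 152, is turned round in none and is too close to call in 10; the count holds this pair too. If a further pair of this class is in question, the gap in the conductor-like model of acetonitrile is usually found within 0.5 kcal/mol of the gap in the gas phase; the barriers themselves move at least twice as far: 0.8 kcal/mol in the median against 0.2 kcal/mol; the 0.5 kcal/mol comes from the spread of the gaps' moves and holds nothing of the error of the continuum model. Here the gap moves by 0.4 kcal/mol and so lies within the 0.5 kcal/mol that eight of ten keep; the order of the two holds, with the trifluoromethyl member the lower in the gas phase as in the conductor-like model of acetonitrile.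

How often such an estimate holds was counted on some computed cases of the class; for further cases it may hold less often.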